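`N(c1ccccc1[N+]([O-])=O)C(=O)C[S:2][c:1]1[n:4](-[c:6]2[c:7]([Cl:5])ccc([cH:3]2)F)[n:9]nn1`

I start with what flanks N4-C6. A tetrazole ring hangs on N4, and a halogen-bearing benzene ring hangs on C6. Here is the whole molecule: `N(c1ccccc1[N+]([O-])=O)C(=O)C[S:2][c:1]1[n:4](-[c:6]2[c:7]([Cl:5])ccc([cH:3]2)F)[n:9]nn1`. A single bond joins the rings, and that bond is my axis. The step is a turn about the bond linking two aromatic rings, by way of the flat form. Of the four atoms beside the axis, C1 bears a sulfur substituent, N9 is bare, C7 bears a chlorine and C3 bears a hydrogen. Out past C3, a fluorine sits on the next ring atom. From S2 a chain runs through a methylene group and an amide to a nitrophenyl ring, well away from the axis. The origin of energies and coordinates is the neural network potential OrbMol v2. The drawing leaves the angle between the rings open, and it leaves the path open too. I have questions now. Which atoms meet which as the rings go through? How far does the twist travel? Which contact is tightest on each edge? Does the axis bond stretch? What does the top cost, and does the finish return to the level of the start?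

I take the path first. Going through the plane brings C1 past C3 and N9 past C7. Now I walk the three points. The twist about N4-C6 reads 1° at the top, against about 75° at the outset and about 75° at the finish. At the top the torsion C1-N4-C6-C7 comes to -179°. I turn to the edges, where the ring atoms slide past each other. Where C1 passes C3, the nearest approach is S2···H3 at 2.31 Å. On the edge where N9 faces C7, the closest contact at the top is N9···Cl5 at 2.84 Å. The potential was trained to match ωB97M-V in def2-TZVPD. I check the hinge next. N4-C6 measures 1.43 Å at the top, against 1.42 Å at the outset and 1.42 Å at the finish. The angle C1-N4-C6 passes from 130° at the outset to 132° at the top and to 129° at the finish. Energies come now. Gas-phase electronic energy is meant, counted from the first minimum. I read off a barrier of 11.0 kcal/mol. The path began from a single initial conformer. The end lies at 0.3 kcal/mol against the start, which counts as level. The passage with C1 facing C7 was not computed.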